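Notes to self on what "the barrier" means for this cycloaddition. Start from the drawing: `C[Si](C)(C)[N:9]=[N+:5]=[N-:2].Br[C:6]#[CH:3]>>C[Si](C)(C)[n:9]1[n:5][n:2][c:6](Br)[cH:3]1`. In the azide `C[Si](C)(C)[N:9]=[N+:5]=[N-:2]` the trimethylsilyl group sits on N9, N5 is the middle nitrogen with the formal positive charge, and N2 is the free end with the formal negative charge. In the alkyne `[CH:3]#[C:6]Br` bromine sits on C6 and C3 carries only a hydrogen. N9-C3 forms and N2-C6 forms, no drawn bond breaks, and the reacting atoms make a ring of five atoms at the saddle point. In the product `C[Si](C)(C)[n:9]1[cH:3][c:6](Br)[n:2][n:5]1` silicon is still on N9 and bromine still on C6.

What would one expect before any number? The forecaster reasoned that an azide adding to an alkyne with ordinary partners has a familiar barrier range. It thought that the halogen and the silyl group should trim that value slightly. For the reaction energy the forecaster argued that two pi bonds are traded for two sigma bonds, and it expected extra stabilisation from the triazole ring. The step should therefore release a great deal of energy.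

Convention for everything below: the level is ωB97M-V/def2-TZVP//B3LYP-D3(BJ)/def2-SVP in the gas phase and the energies are given in electronic energy, unless something else is named; a barrier is counted from the separated molecules. For the saddle point the calculation gives a barrier in electronic energy above the separated molecules at ωB97M-V/def2-TZVP//B3LYP-D3(BJ)/def2-SVP in the gas phase that comes to 22.4 kcal/mol. On the height of the climb, the blind forecast of 23.0 kcal/mol for the barrier in electronic energy above the separated molecules at ωB97M-V/def2-TZVP//B3LYP-D3(BJ)/def2-SVP in the gas phase came out 0.6 kcal/mol too high, which counts as a hit. The two sides of the equation are separated by a reaction energy in electronic energy between the separate, relaxed molecules of the two sides at ωB97M-V/def2-TZVP//B3LYP-D3(BJ)/def2-SVP in the gas phase that comes to -71.7 kcal/mol. The blind forecast of -60.0 kcal/mol for the reaction energy in electronic energy between the separate, relaxed molecules of the two sides at ωB97M-V/def2-TZVP//B3LYP-D3(BJ)/def2-SVP in the gas phase came out 11.7 kcal/mol too high.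

Now the kind of energy, same saddle point throughout. With the vibrational ground level included, going from electronic energy to electronic energy with zero-point energy at B3LYP-D3(BJ)/def2-SVP in the gas phase moves the barrier, counted from the separated molecules, by 0.5 kcal/mol, which counts as about the same. One rung on, going from electronic energy to enthalpy at B3LYP-D3(BJ)/def2-SVP in the gas phase moves the barrier, counted from the separated molecules, by 0.0 kcal/mol, which counts as about the same. The free energy is the next rung: going from electronic energy to free energy (harmonic, 1 atm) at B3LYP-D3(BJ)/def2-SVP in the gas phase raises the barrier, counted from the separated molecules, by 10.9 kcal/mol. Changing how the low modes are treated, going from electronic energy to free energy (low modes after Grimme, 1 atm) at B3LYP-D3(BJ)/def2-SVP in the gas phase raises the barrier, counted from the separated molecules, by 11.8 kcal/mol. The standard state is the reference concentration or pressure assigned to every species, and for dissolved species it is one mole per litre rather than one atmosphere of gas. With that reference state the computed value is a barrier in free energy (low modes after Grimme, 1 M) above the separated molecules at ωB97M-V/def2-TZVP//B3LYP-D3(BJ)/def2-SVP in the gas phase that comes to 32.3 kcal/mol.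

Then the starting point of the count, which for two reacting molecules can be chosen in two ways. With the other choice I get a barrier in electronic energy above the complex of the two partners at ωB97M-V/def2-TZVP//B3LYP-D3(BJ)/def2-SVP in the gas phase that comes to 25.6 kcal/mol. The corresponding free energy is a barrier in free energy (low modes after Grimme, 1 M) above the complex of the two partners at ωB97M-V/def2-TZVP//B3LYP-D3(BJ)/def2-SVP in the gas phase that comes to 26.5 kcal/mol. For the gap between the two zeros at the geometry level, counted from the complex of the two partners the barrier in electronic energy at B3LYP-D3(BJ)/def2-SVP in the gas phase is 4.8 kcal/mol higher than counted from the separated molecules. One caution: in a basis of this size each partner borrows the other's basis functions once the two are close, which lowers the complex and the transition state by a few kcal/mol against the separated molecules (basis-set superposition).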